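Here is the drawing: `c1(ccc(C(=O)Nc2ncnc(n2)Nc2cccc(c2)Cl)cc1)-[c:7]1[n:5][n:4][c:6]([n:10][n:1]1)C.C1C[CH:2]=[CH:3]1>>c1cc(ccc1[C@@:7]12[N:1]=[N:10][C@@:6]([N:4]=[N:5]2)(C)[C@@H:2]2[C@H:3]1CC2)C(Nc1nc(ncn1)Nc1cc(Cl)ccc1)=O`. C6 carries a methyl group and C7 carries a benzene ring, which has an amide group on its far side, with the rest of the molecule beyond that. Each of these carbons sits between two ring nitrogens: C6 between N4 and N10, C7 between N5 and N1. On the other partner, C2 and C3 are the two alkene carbons, each with one hydrogen and a methylene neighbour. The ring of the substrate that reacts has six members, four nitrogens and two carbons, and the cyclobutene ring has four members, all carbon.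

Comparing the two sides of the drawing, C7-C3 and C6-C2 form. C3-C2 becomes a single bond, and N4-N5 and N1-N10 rise to double bonds. In the product, the methyl group and the benzene ring each stand on a bridgehead carbon of the bicycle. As drawn, the step is a cycloaddition of an alkene to a tetrazine, as far as the bicycle that still holds nitrogen. The neural network potential OrbMol v2 yielded both geometries and energies. The potential imitates ωB97M-V with def2-TZVPD. Energies and geometries both include a correction from a small network taught on like steps at the potential's target DFT level.

The two alkene ends look alike as drawn, but they meet two carbons with different groups on them. Does that difference show in the new bonds at the saddle point? Which of them is the shorter there, the one to the methyl carbon or the one to the benzene-bearing carbon? C6-C2 at the saddle point, 2.12 Å, is shorter than C7-C3, 2.17 Å. The finished bicycle has C7-C3 at 1.55 Å in the path's last minimum and C6-C2 at 1.54 Å at the product end of the path.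

The charges and the Wiberg bond orders were taken from GFN2-xTB. How far have the bonds changed at the saddle point? The new bonds show a bond order of 0.28 for C7-C3 at the saddle and a bond order of 0.31 for C6-C2. The alkene bond of the cyclobutene comes out with a bond order of 1.52 for C3-C2. In the substrate's ring, the calculation gives a bond order of 1.54 for N4-N5 and a bond order of 1.54 for N1-N10. Around C7 the ring shows a bond order of 1.23 for N5-C7 and a bond order of 1.24 for C7-N1. Around C6 it shows a bond order of 1.23 for C6-N4 and a bond order of 1.23 for C6-N10.

Which partner gives electrons to the other? The cyclobutene has given up electron density at the saddle point, and the substrate has taken up electron density at the transition state.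

What does all this cost in energy? Gas-phase electronic energy is meant, counted from the separated molecules. How high is the climb? The calculation puts it at a barrier that comes to 8.7 kcal/mol. And where does the step finish? The two sides differ by an energy of reaction of -29.5 kcal/mol between the isolated, relaxed molecules of the two sides. One starting conformer lies behind the barrier.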